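How high is the barrier when a palladium alkyl hands a hydrogen to its metal? Look at the step first: `[Pd:4](<-[C:3]1N(c2c(cc(C)cc2C)C)CCN1c1c(cc(C)cc1C)C)([Cl:2])[C@H:5](C(=O)OC)[CH2:6]c1c(c(Cl)cc(C(n2c3ncccc3c(c2)Br)=O)c1)O>>[PdH:4]<-1(<-[CH:5](C(=O)OC)=[CH:6]1c1cc(cc(Cl)c1O)C(n1cc(Br)c2cccnc21)=O)(<-[C:3]1N(CCN1c1c(C)cc(cc1C)C)c1c(C)cc(cc1C)C)[Cl:2]` What happens here is a beta-hydride elimination at palladium. Arrows in the drawing mark ligand atoms that lend electrons to the metal, and neighbouring carbons with arrows are held side-on as one unit. OrbMol v2 (a neural network potential) gave the energies and coordinates. By the drawing, Pd4-H6 forms, and C6-H6 breaks; C6 joins Pd4 as part of the bound alkene. What sits on the metal? The ligands on Pd4 at the start include a dimesityl imidazolidinylidene carbene and chloride. The chain on Pd4 runs through C5, which bears a methyl ester, to C6, which bears an aromatic ring with a hydroxyl group, a chlorine and a carbonyl leading to a brominated bicyclic ring system. The drawing leaves it out, but at the start H6 and C6 are already held by Pd4, an agostic contact. At the start C5 stands across Pd4 from C3, at the end the former H6 from Cl2, and no rearranged form was calculated. At the end the two groups on the bound alkene stand on one side of the double bond.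

A blind forecast took up this step: the forecaster saw the drawing, the kind of step and a note on the starting form, and no number. The forecaster judged that the start was already a tight agostic arrangement, with C6-H6 lying against the open site on Pd4 opposite chloride, so that only a further stretch of that bond and a small rotation of C5 and C6 towards a side-on hold were needed, and the barrier would be small. The carbene, a strong donor opposite C5, seemed likely to weaken Pd4-C5 and to keep the metal rich enough in electrons to push into the antibonding orbital of C6-H6, while chloride, weak in its pull opposite the incoming hydrogen, left that position well suited to a strong contact. The aryl group on C6, with its electron-rich phenol ring, looked able to carry the positive character developing there as the hydride left, which would lower the barrier. The ester on C5 was thought to strengthen the metal-carbon bond and slow the step slightly, though it would also make the alkene a better acceptor and help hold it on the metal. The mesityl rings crowded the site, and the forecaster gave them only a modest push towards the flatter alkene geometry. In the end the forecaster settled on a late saddle point, with Pd4-H6 almost a full hydride bond, a little longer than in the product, and C6-H6 largely broken.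

What did the calculation find? OrbMol v2 was fitted to ωB97M-V/def2-TZVPD; a small network trained at that level on like steps corrected the electronic energies. Zero-point energy is not part of the electronic energies, and a hydrogen moves in this step. The zero is the first minimum, with gas-phase electronic energy, except where stated. This step carries a 3.5 kcal/mol barrier in electronic energy. One initial conformer lies behind the barrier. The guess for the barrier in electronic energy, 5.0 kcal/mol, came out 1.5 kcal/mol too high. You also get an activation barrier of 2.6 kcal/mol in free energy (298 K, one atmosphere, low modes treated after Grimme). Thermal terms stem from the uncorrected potential.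

How far along is the hydrogen at the top of the climb? At the transition state Pd4-H6 is 1.56 Å, in the product form 1.53 Å. The guess of 1.60 Å for Pd4-H6 in the transition state lay 0.04 Å too long. C6-H6 runs from 1.21 Å in the reactant form to 1.65 Å in the transition state. The guess of 1.50 Å for C6-H6 in the transition state lay 0.15 Å too short.

Which other bonds take part? Pd4-C6 is 2.27 Å in the reactant form and 2.23 Å at the saddle point. Pd4-C5 runs from 2.04 Å through 2.13 Å at the saddle point to 2.24 Å. C5-C6 is 1.49 Å in the reactant form, 1.41 Å at the transition state and 1.37 Å in the product form. Pd4-Cl2 moves from 2.31 Å through 2.36 Å in the transition structure to 2.41 Å. In the reactant form Pd4-C3 is 2.07 Å, at the transition state 2.03 Å, in the product form 1.99 Å.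

And where does the step finish? End minus start comes to 0.0 kcal/mol in electronic energy, and the two count as level. In free energy at 298 K the end lies at 0.6 kcal/mol against the start.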